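Look at the chain as drawn before anything else: `C[Si](C)(C)O/[C:3](=[CH:7]/[CH:4]=[CH2:9])[CH:6]=[CH2:2]`. You see six labelled carbons in a row, running C2, C6, C3, C7, C4, C9. The two ends, C2 and C9, are plain methylene ends that carry only hydrogen. The one substituent on the chain is the trimethylsilyloxy group, and it sits on C3, an inner carbon, separated from C2 by one atom along the chain. What has to happen to reach `C[Si](C)(C)O[C:3]1=[CH:6][CH2:2][CH2:9][CH:4]=[CH:7]1`? The ends must join, so C9-C2 forms and a six-membered ring closes. Of the three double bonds in the chain, C9-C4 drops to a single bond, C7-C3 drops to a single bond, and C6-C2 drops to a single bond. Between them, C4-C7 rises to a double bond and C3-C6 rises to a double bond.

What would you say from the drawing alone? The forecaster reasoned that this is a ring closure of a triene in which the chain ends join while the double bonds shift around the ring. It thought that the silyloxy group on an inner carbon should act as a spectator toward the ends. The forecaster assumed a barrier close to that of the unsubstituted triene, and it thought the oxygen substituent might take a touch off it. The forecaster pictured the new bond about midway in its making at the top, so the saddle point should be central. With one bond to make and one smooth shift of the double bonds, the path was expected to run in one stage.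

Now walk the path with me. Two conventions come before the numbers: what follows is electronic energy at B3LYP-D3(BJ)/def2-SVP in the gas phase wherever nothing else is named, with each barrier counted from the minimum at the reactant end of the path, and by bond order is meant the Wiberg bond order in the IAO basis. Where do the two chain ends stand at the start of the stretch? In the calculation, at 2% of the stretch of the path in which the bonds change the electronic energy at B3LYP-D3(BJ)/def2-SVP in the gas phase is 6.5 kcal/mol above the minimum at the reactant end of the path, with C9-C2 at 2.82 Å (bond order 0.06). Keep your eye on that same pair of carbons and ask where the top lies. The transition state comes at 49% of the stretch of the path in which the bonds change. How high is it? The optimised saddle point stands for a 19.1 kcal/mol barrier in electronic energy above the minimum at the reactant end of the path at B3LYP-D3(BJ)/def2-SVP in the gas phase. A single-point energy on the same geometry gives a 23.2 kcal/mol barrier in electronic energy above the minimum at the reactant end of the path at ωB97M-V/def2-TZVP//B3LYP-D3(BJ)/def2-SVP in the gas phase. Concerning that height, the blind forecast of 29.0 kcal/mol for the barrier in electronic energy above the minimum at the reactant end of the path at B3LYP-D3(BJ)/def2-SVP in the gas phase was 9.9 kcal/mol too high. Now go past the top and look at the chain ends again. There, at 73% of the stretch of the path in which the bonds change the electronic energy at B3LYP-D3(BJ)/def2-SVP in the gas phase is 9.6 kcal/mol above the minimum at the reactant end of the path, with C9-C2 at 1.98 Å (bond order 0.79). On the place of the saddle point among the bond changes, the blind forecast that the transition state would be central holds: judged by how far the bond changes have come, the transition state is central. The forecast that the path would run in one stage holds: the path runs in one stage.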